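In `c1cc([C:9]2=[CH:7][C@@H:8]3CC[C@H:5]2[C:1]3=[O:6])ccn1>>[O+:6]#[C-:1].c1cc([C:9]2=[CH:5]CC[CH:8]=[CH:7]2)ccn1`, the bonds C8-C1 and C5-C1 have to be broken, and the bonds to be made are the second bond of C8-C7, the second bond of C9-C5 and the third bond of C1-O6. As drawn, from left to right, this step is a cheletropic loss of carbon monoxide from a cyclic ketone to a diene. The reactant `[O:6]=[C:1]1[C@@H:5]2CC[C@H:8]1[CH:7]=[C:9]2c1ccncc1` is a neutral bicyclic ketone with two bridgeheads, C5 and C8, each bearing one hydrogen and each a stereocentre as drawn. Three bridges join these bridgeheads. One is the carbonyl carbon C1 alone, which carries O6 and bears no hydrogen. One is a pair of methylene carbons. The third is the pair C9 and C7, joined by a double bond, with C9 attached to C5 and C7 attached to C8. C7 bears one hydrogen. C9 bears a pyridine ring, attached through the ring carbon para to the nitrogen. The six-membered carbocycle of the reactant consists of C5, C9, C7, C8 and the two methylene carbons, and C1 spans it from C5 to C8. Both bonds that break end at C1, and C1 departs with O6 as carbon monoxide, `[C-:1]#[O+:6]`, where C1-O6 is a triple bond, with a formal positive charge on O6 and a formal negative charge on C1. The six-membered carbocycle remains in `[CH:8]1=[CH:7][C:9](c2ccncc2)=[CH:5]CC1`, now with new double bonds at C8-C7 and C9-C5, while C7-C9 drops to a single bond between them. C5 and C8 each retain one hydrogen and are alkene carbons, and C9 retains the pyridine ring. Geometries from B3LYP-D3(BJ)/def2-SVP; on them electronic energies in the gas phase, barriers from the reactant at its lowest located minimum. At B3LYP-D3(BJ)/def2-SVP this step's barrier is 34.5 kcal/mol, at ωB97M-V/def2-TZVP 37.8 kcal/mol: a move by +3.3 kcal/mol. Eight of ten of the 378 steps of its class computed alike show a move between +1.2 kcal/mol and +3.4 kcal/mol, with a median of +2.5 kcal/mol: this step lies inside that span. A next step of this class computed alike: its barrier at B3LYP-D3(BJ)/def2-SVP plus the class's median, give or take 1.3 kcal/mol, is what to expect at ωB97M-V/def2-TZVP: it held in eight of ten or more of these steps. Held against this step: the sum, 37.0 kcal/mol, lies 0.8 kcal/mol from the barrier at ωB97M-V/def2-TZVP, 37.8 kcal/mol: inside the allowance.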